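The groups around the reacting atoms are what I read first in `Cl[C:4]1=[CH:6]C[CH:5]=[CH:2]1.C/[N:3]=[CH:8]/c1cccc(Cl)c1>>C[N:3]1[C@@H:5]2C[C@@H:6]([C:4](Cl)=[CH:2]2)[C@H:8]1c1cccc(Cl)c1`. The five-membered ring carries a chlorine on C4, and C4 stands right next to C6, one of the two ring carbons that take a new bond. The other of these, C5, bears a hydrogen and sits beside C2, and a ring methylene links C5 and C6. In the imine, N3 carries a methyl group. C8 carries a hydrogen and a phenyl ring with a chlorine in the meta position.

As drawn, from left to right, this step is a hetero-Diels-Alder reaction of a diene with a heterodienophile.

Two bonds form, C6-C8 and C5-N3. C8-N3 drops to a single bond, C6-C4 drops to a single bond and C2-C5 drops to a single bond, and C4-C2 rises to a double bond. The chlorine stays on C4, and the methylene ends up as a bridge between C5 and C6.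

In the calculation, the reacting atoms form a ring of six atoms at the saddle point, and its shape is endo. That saddle point and the minima on both sides were optimised at B3LYP-D3(BJ)/def2-SVP, in gas phase. Every other level here is a single point on those structures. As someone who has to write one number in a notebook, I have two questions. How high is the barrier for this pair, and how far does that number differ from one level to the next? I also want to know what the step as a whole releases at each level.

Unless something else is named, barriers are counted from the separated molecules and given in electronic energy, in the gas phase, at B3LYP-D3(BJ)/def2-SVP. The level of the optimisation gives a barrier of 17.8 kcal/mol at B3LYP-D3(BJ)/def2-SVP in the gas phase, in electronic energy, above the separated molecules. For the whole step, the energy balance is a reaction energy of -14.4 kcal/mol at B3LYP-D3(BJ)/def2-SVP in the gas phase, in electronic energy, between the separate, relaxed molecules of the two sides.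

Now I keep the structures and change the level, one at a time. The dispersion term comes off to begin with. What does the barrier come to there? The same structures carry a barrier of 32.5 kcal/mol at B3LYP/def2-SVP//B3LYP-D3(BJ)/def2-SVP in the gas phase, in electronic energy, above the separated molecules. The balance for the step is a reaction energy of -2.1 kcal/mol at B3LYP/def2-SVP//B3LYP-D3(BJ)/def2-SVP in the gas phase, in electronic energy, between the separate, relaxed molecules of the two sides. At B3LYP-D3(BJ)/def2-SVP, in electronic energy, the D3(BJ) dispersion term lowers the barrier, counted from the separated molecules, by 14.7 kcal/mol.

Two other levels remain, and I take them one at a time. The first of these returns a barrier of 21.6 kcal/mol at M06-2X/6-311+G(d,p)//B3LYP-D3(BJ)/def2-SVP in the gas phase, in electronic energy, above the separated molecules. The step itself comes out with a reaction energy of -15.9 kcal/mol at M06-2X/6-311+G(d,p)//B3LYP-D3(BJ)/def2-SVP in the gas phase, in electronic energy, between the separate, relaxed molecules of the two sides. Set against the level of the optimisation, from B3LYP-D3(BJ)/def2-SVP to M06-2X/6-311+G(d,p)//B3LYP-D3(BJ)/def2-SVP the barrier, counted from the separated molecules, rises by 3.8 kcal/mol; both barriers are in electronic energy in the gas phase.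

One level is left. Here the saddle point stands at a barrier of 24.7 kcal/mol at ωB97M-V/def2-TZVP//B3LYP-D3(BJ)/def2-SVP in the gas phase, in electronic energy, above the separated molecules. The balance for the step is a reaction energy of -16.3 kcal/mol at ωB97M-V/def2-TZVP//B3LYP-D3(BJ)/def2-SVP in the gas phase, in electronic energy, between the separate, relaxed molecules of the two sides. Set against the level of the optimisation once again, from B3LYP-D3(BJ)/def2-SVP to ωB97M-V/def2-TZVP//B3LYP-D3(BJ)/def2-SVP the barrier, counted from the separated molecules, rises by 6.9 kcal/mol; both barriers are in electronic energy in the gas phase.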